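With its reacting atoms labelled, the step is `O=[C:3]1[CH2:2]/[C:4](=C/c2ccoc2)[O:7]1>>O=[C:3]=[O:7].C(c1ccoc1)=[C:4]=[CH2:2]`. As drawn, from left to right, this step is a loss of carbon dioxide from a 4-alkylidene beta-lactone to an allene. The reactant, `O=[C:3]1[CH2:2]/[C:4](=C/c2ccoc2)[O:7]1`, holds a lactone ring of four members. C3 is the carbonyl carbon: it bears the exocyclic oxygen and is bonded to the methylene carbon C2 and to the ring oxygen O7. C4, the other neighbour of O7, is bonded to C2 as well, and it bears an exocyclic double bond to a carbon that carries one hydrogen and a furan ring. C2 has two hydrogens and no other group. Around the ring, C3 and O7 form one pair of neighbours, and C2 and C4 form the other. Two ring bonds break, C2-C3 and O7-C4, and these are the bonds that link the two pairs. C3-O7 rises to a double bond, which gives C3 two double bonds to oxygen in the carbon dioxide, `O=C=O`. C2-C4 rises to a double bond as well. In `[CH2:2]=[C:4]=Cc1ccoc1`, C4 stands between two double bonds, one to the methylene end C2 and one to the carbon with the furan ring. The two barriers told here count from the reactant at its lowest located minimum; in this class one molecule passes through the saddle point; all at B3LYP-D3(BJ)/def2-SVP, geometries and harmonic frequencies too, as an ideal gas at 298.15 K and 1 atm. To the electronic barrier are added the changes in zero-point energy and thermal enthalpy and the entropy term, which is minus the temperature times the change in entropy. This step's barrier: 47.2 kcal/mol in electronic energy, 43.4 kcal/mol in free energy; the correction is -3.8 kcal/mol. The entropy term alone comes to -1.2 kcal/mol: a single molecule keeps its translation and nearly all its rotation on the way to the saddle point. -3.9 kcal/mol is the median correction over 60 of the class's steps, and -4.5 kcal/mol to -3.1 kcal/mol holds four in five of them; the step told here lies inside that range. An estimate for a further step of the class: its electronic barrier with 3.9 kcal/mol taken off, give or take 0.8 kcal/mol; at least four counted steps in five bear that out. Checked on this step itself: 43.3 kcal/mol from the rule, 43.4 kcal/mol from the calculation, a distance of 0.1 kcal/mol, inside the margin.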